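I look at the drawn structures before anything else. The diene is `CC(C)(C)[C:7]([CH:1]=[CH2:9])=[CH2:3]`. A tert-butyl group sits on C7. C7 is an inner carbon of the diene. It is bonded to C1 and to the methylene end C3. C1 carries one hydrogen, and it is bonded to the other methylene end, C9. C3 is one bond from C7, and C9 is two bonds from C7.

The partner is `C[C:4]#[C:6]C#N`. Its triple bond joins C4 and C6. C6 carries the cyano group. C4 carries a methyl group. The two ends of the alkyne differ, and the two ends of the diene differ. That gives me a fork. Two new bonds have to form, and there are two ways to pair the ends.

I write down one pairing, the para path: `CC(C)(C)[C:7]([CH:1]=[CH2:9])=[CH2:3].C[C:4]#[C:6]C#N>>CC(C)(C)[C:7]1=[CH:1][CH2:9][C:6](C#N)=[C:4](C)[CH2:3]1`. Here C9-C6 forms and C3-C4 forms. The product is `CC1=C(C#N)CC=C(C(C)(C)C)C1`. Now the other pairing, the meta path: `CC(C)(C)[C:7]([CH:1]=[CH2:9])=[CH2:3].C[C:4]#[C:6]C#N>>CC(C)(C)[C:7]1=[CH:1][CH2:9][C:4](C)=[C:6](C#N)[CH2:3]1`. Here C9-C4 forms and C3-C6 forms. The product is `CC1=C(C#N)CC(C(C)(C)C)=CC1`.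

The rest of the change is the same in each. C1-C7 rises to a double bond. C9-C1 drops to a single bond. C7-C3 drops to a single bond. The triple bond between C4 and C6 drops to a double bond. Either way a ring of six atoms closes.

I check the names. In the para product the ring carbon with the cyano group, C6, lies three ring bonds from C7. In the meta product it lies two ring bonds from C7. So what separates the two paths? Only which alkyne carbon meets which methylene end.

Which pairing would the structures alone suggest? The forecaster reasoned that the tert-butyl group on C7 would give C3 the larger coefficient in the high-lying orbital of the diene. It reasoned that the cyano group on C6 would give C4 the larger coefficient in the low-lying orbital of the alkyne. The forecaster expected that the best orbital match would pair C3 with C4 and C9 with C6. The forecaster expected that the para path would have the lower barrier.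

Unless something else is named, an energy here is an electronic energy at ωB97M-V/def2-TZVP on geometries from B3LYP-D3(BJ)/def2-SVP in the gas phase and a barrier is counted from the separated molecules. The blind forecast that the para path would have the lower barrier does not hold: the barrier in electronic energy above the separated molecules at ωB97M-V/def2-TZVP//B3LYP-D3(BJ)/def2-SVP in the gas phase on the para path, 20.0 kcal/mol, and that on the meta path, 19.7 kcal/mol, are about the same.

Now the gap itself. The barrier in electronic energy above the separated molecules at ωB97M-V/def2-TZVP//B3LYP-D3(BJ)/def2-SVP in the gas phase of the meta path and that of the para path lie 0.3 kcal/mol apart, which counts as about the same. I write that down plainly: the meta path and the para path lie too close to name a winner.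

Next I go to the end of each path. For the products, the reaction energy in electronic energy between the separate, relaxed molecules of the two sides at ωB97M-V/def2-TZVP//B3LYP-D3(BJ)/def2-SVP in the gas phase on the para path, -67.1 kcal/mol, and that on the meta path, -67.1 kcal/mol, are about the same.

Now I go back to the saddle points. Charges are IAO charges and bond orders are Wiberg bond orders in the IAO basis, at B3LYP-D3(BJ)/def2-SVP. For the position along the path, the transition state is early in both paths. I take the forming bonds next, and the two paths are about the same in the mean share of their change in bond order that the two forming bonds have made, the charge on C9 and the charge on C3, all at the transition state. The next measure is synchronicity: the synchronicity at the para transition state, 0.78, is smaller than that at the meta transition state, 0.84.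

Now the two alkyne carbons. The para transition state has -0.12 e on C6 at the para transition state and 0.03 e on C4. The meta transition state has 0.03 e on C4 at the meta transition state and -0.11 e on C6.

One last check on the barriers: the barrier in electronic energy above the separated molecules at B3LYP-D3(BJ)/def2-SVP in the gas phase on the para path, 13.6 kcal/mol, and that on the meta path, 13.6 kcal/mol, are about the same.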